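`C[c:9]1[n:8][n:7](-c2cccc(-c3ccoc3)c2)[c:6](=O)[o:3]1>>C[C:9]#[N+:8][N-:7]c1cccc(-c2ccoc2)c1.O=[C:6]=[O:3]`

`CC(=O)Oc1cccc(-[n:7]2[n:8][c:9](C)[o:3][c:6]2=O)c1>>CC(=O)Oc1cccc([N-:7][N+:8]#[C:9]C)c1.O=[C:6]=[O:3]`

Taken from left to right as drawn, the one reaction is a loss of carbon dioxide from a 1,3,4-oxadiazol-2(3H)-one to a nitrile imine and so is the other.

The single change between the two structures is the group on the benzene ring: a 3-furyl group in the 3-furyl member, an acetoxy group in the acetoxy member. On the left-hand side of each reaction stands one molecule, built on a five-membered ring of the atoms O3, C6, N7, N8 and C9. C6 carries a carbonyl oxygen outside the ring, C9 carries a methyl group, and N7 carries the substituted benzene ring. On the right-hand side stand two molecules: carbon dioxide, which holds C6 and O3, and the open-chain nitrile imine, with the methyl group on C9 and the benzene ring on N7. In both reactions, two bonds of the five-membered ring are gone: C9-O3 and N7-C6. C6-O3 rises to a double bond, and C9-N8, a double bond on the left-hand side, is a triple bond on the right-hand side. The right-hand side also bears formal charges, positive on N8 and negative on N7. The 3-furyl group is bonded through a carbon atom of its furan ring, a five-membered ring with one oxygen; the acetoxy group is bonded through its ester oxygen. On both sides of each reaction, the group stands meta to the ring carbon bonded to N7. It stands on no atom whose bonds change and on no atom next to one, but further off, across the benzene ring.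

The four numbers rest on the structures optimised at B3LYP-D3(BJ)/def2-SVP, on which the harmonic frequencies are computed at the same level; a reaction energy is, for both members, the difference between the separate, relaxed molecules of the two sides, left-hand side subtracted from right-hand side; two reaction energies within 1.0 kcal/mol of each other are too close to call; otherwise the more negative one is named as the lower; the four reaction energies are computed at B3LYP-D3(BJ)/def2-SVP for the gas phase; free energy is meant at 298.15 K, with each molecule as an ideal gas at 1 atm; one molecule ends as two in both reactions: translation and rotation are gained at the cost of vibration, a gain of entropy that the free energy counts and the electronic energy does not.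

In electronic energy the reaction energy of the 3-furyl member is 45.1 kcal/mol and that of the acetoxy member 43.5 kcal/mol: the acetoxy member is lower in reaction energy by 1.6 kcal/mol.

The reaction energies in free energy are 28.7 kcal/mol (the 3-furyl member) and 27.5 kcal/mol (the acetoxy member); the two differ by 1.2 kcal/mol, with the acetoxy member the lower.

On paper, the acetoxy member's reaction forwards and the 3-furyl member's backwards add up to an exchange, whose energy is the acetoxy member's reaction energy less the 3-furyl member's.

From electronic energy to free energy, -16.4 kcal/mol is the shift of the 3-furyl member's reaction energy and -16.0 kcal/mol that of the acetoxy member's; the difference was -1.6 kcal/mol and becomes -1.2 kcal/mol: a change of 0.4 kcal/mol.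

Within the class (86 counted pairs from 41 reactions), 0.3 kcal/mol is the median size of a difference's change, 16.4 kcal/mol that of a reaction energy's shift; in eight pairs out of ten the change is 0.7 kcal/mol or less; of 49 pairs with a lower member in electronic energy, that member is still the lower in free energy in 44, the other one in none, and the call is too close in 5; this pair is part of that count.

For a pair of the class that was not counted, the difference in free energy can be put equal to the one in electronic energy, a rule that is off by 0.7 kcal/mol or less eight times out of ten; the ranking is kept in 44 of 49 ranked pairs; single reaction energies are shifted at least twice as much, 16.4 kcal/mol against 0.3 kcal/mol in the median; the counts compare one setting with the other and give no verdict on the harmonic treatment.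

In this pair the difference changes by 0.4 kcal/mol, within the rule's 0.7 kcal/mol; in electronic energy as in free energy, the lower reaction energy belongs to the acetoxy member.

How often such an estimate holds was counted on some computed cases of the class; for further cases it may hold less often.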